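Exam question: how high is the barrier of the step `C[C@H:9]1[CH:2]=[C:4](C2CC2)[CH2:7][C:3]1=[O:8]>>C/[CH:9]=[CH:2]/[C:4](C1CC1)=[CH2:7].[C-:3]#[O+:8]`, how long are its two breaking bonds at the transition state, and what does that transition state look like?

The forecaster could see the structures, the bonds that change, the level and the medium; it could see no number of the calculation. The reactant is a ring of five atoms: C9, C2, C4, C7 and C3. C3 carries O8 as a carbonyl group, C9 carries a methyl group, C4 carries a cyclopropyl group, and C7 is a methylene carbon. The double bond of the ring joins C2 and C4. Reading the two sides against each other, C9-C3 breaks and C7-C3 breaks, C9-C2 rises to a double bond, C4-C7 rises to a double bond, and C2-C4 drops to a single bond. C3 and O8 depart as carbon monoxide, and the open chain that remains carries a methyl group on C9 and a cyclopropyl group on C4. The step drawn here, read from left to right, is a cheletropic loss of carbon monoxide from a cyclic ketone to a diene.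

The forecaster reasoned that both ring bonds to C3 would stretch in one motion. It argued that two strong sigma bonds should have to be paid for before the diene conjugation and the carbon-oxygen triple bond repaid the cost. The forecaster assumed a barrier for the parent ring without substituents as its starting value. The forecaster reasoned that the methyl on C9 and the cyclopropyl on C4 should stabilize the allylic and partly radical-like character developing in the opening ring. It thought the cyclopropyl group would also conjugate with the forming terminal double bond, and it concluded that this ring should cost somewhat less than the parent. The forecaster reasoned that C9-C3 would stretch more willingly than C7-C3, since substitution should stabilize electron deficiency and unpaired character at C9. It expected C9-C3 to be somewhat longer than C7-C3 at the transition state, with both stretched well past a normal single bond. The forecaster pictured both bonds as partly broken and the diene geometry as partly developed, and it concluded that the transition state should be central.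

The energy is the next question. For the energies, the level is B3LYP-D3(BJ)/def2-TZVP//B3LYP-D3(BJ)/def2-SVP in the gas phase and the energies are given in electronic energy, unless something else is named; a barrier is counted from the reactant at its lowest located minimum. The balance of the whole step comes out in the calculation as a reaction energy of 22.6 kcal/mol in electronic energy between the separate, relaxed molecules of the two sides at B3LYP-D3(BJ)/def2-TZVP//B3LYP-D3(BJ)/def2-SVP in the gas phase. The computed climb is a 49.1 kcal/mol barrier in electronic energy above the reactant at its lowest located minimum at B3LYP-D3(BJ)/def2-TZVP//B3LYP-D3(BJ)/def2-SVP in the gas phase. The blind forecast of 47.0 kcal/mol for the barrier in electronic energy above the reactant at its lowest located minimum at B3LYP-D3(BJ)/def2-TZVP//B3LYP-D3(BJ)/def2-SVP in the gas phase came out 2.1 kcal/mol too low.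

The geometry of the breaking bonds comes next. The ring bond at the methyl-bearing carbon runs from a C9-C3 distance of 1.54 Å at the reactant end of the path to a C9-C3 distance of 2.16 Å at the transition state. The forecast of 2.26 Å for C9-C3 came out 0.10 Å too long, which counts as a hit. The ring bond at the methylene carbon runs from a C7-C3 distance of 1.53 Å at the reactant end of the path to a C7-C3 distance of 2.08 Å at the transition state. The forecast of 2.10 Å for C7-C3 came out 0.02 Å too long, which counts as a hit. Set side by side, C9-C3 at the transition state, 2.16 Å, is longer than C7-C3, 2.08 Å.

How far have these bonds come by then? For that question, the bond orders are of Wiberg's kind, in the IAO basis and the charges are IAO charges, at B3LYP-D3(BJ)/def2-SVP. The two ring bonds to C3 carry a bond order of 0.38 for C9-C3 at the transition state and a bond order of 0.43 for C7-C3. As a share of the whole change, C9-C3 has covered 60% of the way to its product bond order, and C7-C3 has covered 56% of the way to its product bond order. The remaining bonds come next. Along the carbon chain the calculation has a bond order of 1.41 for C9-C2, a bond order of 1.36 for C4-C7 and a bond order of 1.39 for C2-C4. The carbonyl unit shows a bond order of 2.23 for C3-O8. The carbon that departs with O8 carries a charge of 0.39 e on C3 at the reactant end of the path and then a charge of 0.19 e on C3 at the transition state. C9-C3 and C7-C3 are about equally far along at the transition state. On average the two breaking bonds stand at 58% of their change in bond order at the transition state. The blind forecast that the transition state would be central holds: this is a central transition state.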